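Which bonds have to be made and broken, and between which labelled atoms, when the two molecules of `C/[N:5]=[N+:8](\C)[N-:7]C1CC1.C1C[CH:1]=[CH:2]O1>>C[N:5]1[N:8](C)[N:7](C2CC2)[C@@H:1]2CCO[C@H:2]12` become one? The step drawn here, read from left to right, is a 1,3-dipolar cycloaddition of an azimine to an alkene. N5-C2 forms, and N7-C1 forms in the same step. The drawing shows no pair of bonded atoms parting altogether: N5-N8, a double bond in the azimine, drops to a single bond, and C2-C1, the double bond of the alkene, drops to a single bond. On the left side stand two molecules. The azimine is an open chain of three nitrogen atoms, with a formal positive charge on the middle atom N8 and a formal negative charge on N7. A methyl group sits on N5, a second methyl group on N8 and a cyclopropyl group on N7. The alkene is a five-membered ring of four carbon atoms and one oxygen atom. The ring oxygen sits on C2, and a ring methylene group sits on C1. On the right side stands one molecule with no formal charges, made of two five-membered rings that share the bond between C2 and C1. The new ring consists of N5, N8, N7, C1 and C2. The drawing gives C1 and C2 each a defined configuration. A reaction energy here is the product side's energy less the reactant side's, taken between the separate, relaxed molecules of the two sides; a single level serves throughout, B3LYP-D3(BJ)/def2-SVP in the gas phase, for geometries and harmonic frequencies too; throughout this class two molecules become one. A correction of +4.2 kcal/mol leads from this step's reaction energy of -37.8 kcal/mol in electronic energy to -33.6 kcal/mol with zero-point energy. The correction is a change in zero-point energy, the energy that every vibration keeps even at absolute zero: one molecule made from two has more vibrations than the two had together. Over 22,029 computed steps of every class in which two molecules become one (up to 28 non-hydrogen atoms), the median of the corrections is +4.5 kcal/mol and four in five fall between +3.4 kcal/mol and +5.6 kcal/mol; for a similar step of a class not counted here: add 4.5 kcal/mol to its electronic reaction energy; margin 1.1 kcal/mol. That margin comes from the classes counted, most of them cycloadditions, and holds less often outside them. Counting this class alone, 232 steps give a median correction of +4.6 kcal/mol, four in five between +4.2 kcal/mol and +5.1 kcal/mol; the step told here stands at the lower end of that range. On a further step of the class the estimate of the reaction energy with zero-point energy is its electronic reaction energy plus 4.6 kcal/mol, give or take 0.5 kcal/mol (how far that range reaches from its median); the two margins come from how far the corrections scatter; the error of the level itself is in neither. Worked on this step, the rule by the count of molecules gives -33.3 kcal/mol; computed: -33.6 kcal/mol; 0.3 kcal/mol apart, inside the count's margin of 1.1 kcal/mol. The class's rule, worked likewise: -37.8 kcal/mol plus 4.6 kcal/mol gives -33.2 kcal/mol, 0.4 kcal/mol from the computed -33.6 kcal/mol, inside the class's margin of 0.5 kcal/mol; the nearer estimate is the coarser one.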